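Start with what has to be made and broken, and keep the drawing in front of you: `CC(=O)c1ccc([C:8](=[CH2:6])[N-:7][N+:2]#[C:4]C)cc1>>CC(=O)c1ccc([C:8]2=[N:7][N:2]=[C:4](C)[CH2:6]2)cc1`. The one bond that has to form is C4-C6. Nothing breaks as drawn: every atom that is bonded on the left keeps the same neighbours on the right, and the new link comes on top.

Now walk along the chain on the left, atom by atom. C6 is a methylene end, double-bonded to C8. C8 also carries the benzene ring with its acetyl group, and it is joined to N7. N7 is joined to N2, and N2 is triple-bonded to C4, which bears a methyl group. C6 and C4 are the two ends of that chain, so C4-C6 closes it into a ring. The product carries a five-membered ring with two nitrogens side by side.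

What else has to change in the drawing? C8-C6 drops to a single bond, and N7-C8 rises to a double bond. C4-N2 is drawn triple on the left and double on the right. Check the formal charges too: on the left N7 carries the minus and N2 the plus, and on the right both are neutral. The benzene ring and the acetyl group are drawn alike on both sides.

The step drawn here, read from left to right, is a 1,5-electrocyclisation of an N-vinyl nitrile imine.

Now for the numbers. Take note that what follows is electronic energy at B3LYP-D3(BJ)/def2-SVP in the gas phase wherever nothing else is named, with each barrier counted from the minimum at the reactant end of the path. In the same way, charges are IAO charges and bond orders are Wiberg bond orders in the IAO basis.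

Put your eye on C4-C6, the one new bond, and walk with it along the path. At 24% of the stretch of the path in which the bonds change the electronic energy at B3LYP-D3(BJ)/def2-SVP in the gas phase is 17.1 kcal/mol above the minimum at the reactant end of the path, with C4-C6 at 2.46 Å (bond order 0.27).

Where does the transition state lie? The transition state lies at 28% of the stretch of the path in which the bonds change.

How high is the barrier? The calculation finds a 17.3 kcal/mol barrier in electronic energy above the minimum at the reactant end of the path at B3LYP-D3(BJ)/def2-SVP in the gas phase. Right beside it stands a 14.5 kcal/mol barrier in electronic energy above the minimum at the reactant end of the path at ωB97M-V/def2-TZVP//B3LYP-D3(BJ)/def2-SVP in the gas phase.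

And how far has the bond change come at that saddle point? Judged by how far the bond change has come at the transition state, 26% (under 40% early, over 60% late), the transition state is early; the per cent of the stretch says where it lies on the way, which is another measure. The path has a single stage.

Go back to C4-C6 now, this time on the product side of the saddle point. At 76% of the stretch of the path in which the bonds change the electronic energy at B3LYP-D3(BJ)/def2-SVP in the gas phase is 6.3 kcal/mol below the minimum at the reactant end of the path, with C4-C6 at 1.91 Å (bond order 0.83).

At 76% of that stretch the path is not yet at its end: the energy there lies 34.7 kcal/mol above the minimum at the product end of the path. The step as drawn has a -41.0 kcal/mol reaction energy in electronic energy between the minima at the two ends of the path at B3LYP-D3(BJ)/def2-SVP in the gas phase. This step's reaction energy is better taken from ωB97M-V/def2-TZVP, which on the same geometries gives -51.3 kcal/mol.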